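A: Start at the reactant end, with `Fc1ccc(C(c2ccc(F)cc2)[S@H+:1][SiH2-:7])cc1`. S1 is bonded to three atoms: the carbon that bears the two fluorophenyl rings, the hydrogen H1, and Si7. Each ring holds one fluorine, and the two rings are alike as drawn.

B: And the charges as drawn?

A: S1 carries a formal positive charge and Si7 a formal negative charge. Si7 also carries two hydrogens of its own.

B: Where does the step lead?

A: Here is the whole step: `Fc1ccc(C(c2ccc(F)cc2)[S@H+:1][SiH2-:7])cc1>>Fc1ccc(C(c2ccc(F)cc2)[S:1][SiH3:7])cc1`. As drawn, from left to right, this step is a shift of a hydrogen from sulfur to silicon in the Lewis adduct of a silylene with a single thiol molecule, the second half of the insertion into the S-H bond, computed in the gas phase.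

B: Which bonds does that change?

A: Si7-H1 forms and S1-H1 breaks. The drawn product has three hydrogens on Si7 and two bonds at S1, and neither atom carries a formal charge.

B: So the hydrogen H1 moves from one neighbour to the other. S1 and Si7 stay joined, and the carbon with the rings stays on S1. That leaves three things open: where the transition state lies, how far the bond changes have come there, and how high the barrier is. What are the terms for those answers?

A: Unless something else is named, an energy here is an electronic energy at B3LYP-D3(BJ)/def2-SVP in the gas phase and a barrier is counted from the minimum at the reactant end of the path. By bond order is meant the Wiberg bond order in the IAO basis, by charge the IAO charge.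

B: Where does the transition state lie?

A: The transition state lies at 58% of the stretch of the path in which the bonds change.

B: What do Si7-H1 and S1-H1 look like at that point?

A: At 58% of the stretch of the path in which the bonds change, the electronic energy at B3LYP-D3(BJ)/def2-SVP in the gas phase is 14.5 kcal/mol above the minimum at the reactant end of the path, with Si7-H1 at 1.68 Å (bond order 0.51), S1-H1 at 1.59 Å (0.47).

B: How far have the bond changes come at the transition state?

A: Judged by how far the bond changes have come at the transition state, 54% on average (under 40% early, over 60% late), the transition state is central; the per cent of the stretch says where it lies on the way, which is another measure. The path has a single stage.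

B: How high is the barrier?

A: The climb comes out as a barrier that comes to 14.5 kcal/mol in electronic energy above the minimum at the reactant end of the path at B3LYP-D3(BJ)/def2-SVP in the gas phase. Right beside it stands a barrier that comes to 18.2 kcal/mol in electronic energy above the minimum at the reactant end of the path at ωB97M-V/def2-TZVP//B3LYP-D3(BJ)/def2-SVP in the gas phase.

B: Where does H1 stand further along the path, between S1 and Si7?

A: At 97% of the stretch of the path in which the bonds change, the electronic energy at B3LYP-D3(BJ)/def2-SVP in the gas phase is 6.4 kcal/mol above the minimum at the reactant end of the path, with Si7-H1 at 1.50 Å (bond order 0.88), S1-H1 at 2.03 Å (0.10). From the point at 97% of that stretch the energy has 51.4 kcal/mol yet to fall to the minimum at the product end of the path. The step has a reaction energy of -45.0 kcal/mol in electronic energy between the minima at the two ends of the path at B3LYP-D3(BJ)/def2-SVP in the gas phase.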